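A forecaster working from the drawing alone had the two structures, the bonds that change, the level and the medium before it, and no number from the calculation. The reaction as drawn is `FC(F)(F)/[CH:6]=[CH:7]/[CH:3]=[CH2:1].FC(F)[CH:8]=[O:5]>>FC(F)[C@H:8]1[C@@H:6](C(F)(F)F)[CH:7]=[CH:3][CH2:1][O:5]1`.

The step drawn here, read from left to right, is a hetero-Diels-Alder reaction of a diene with a heterodienophile. Partner A is `[CH2:1]=[CH:3]/[CH:7]=[CH:6]/C(F)(F)F`, which bears C1, C3, C6 and C7, and partner B is `[O:5]=[CH:8]C(F)F`, which bears O5 and C8. The trifluoromethyl group stands on C6, one terminus of the four-carbon chain C6, C7, C3, C1, and the difluoromethyl group stands on C8, the carbonyl carbon. C6-C8 and C1-O5 form. C8-O5 drops to a single bond, as do C6-C7 and C3-C1, and C7-C3 rises to a double bond. The product is a ring of six atoms: C8, C6, C7, C3, C1 and O5.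

The forecaster reasoned that partner A and partner B were both electron-poor. It reasoned that the two were poorly matched and that any donor-acceptor interaction between them would be weak. Their barrier should therefore sit above that of an activated diene with a plain aldehyde. The forecaster expected C1-O5 to stay clearly longer than C6-C8 at the transition state. It reasoned that the carbonyl carbon C8 would be the electrophilic end and that it would meet the more nucleophilic terminus C6. The forecaster expected the transition state near the middle of the path, since the ring closure should still release energy despite the barrier.

The path has a single stage. Its saddle point has a C6-C8 distance of 2.07 Å at the transition state; the forecast of 2.10 Å for C6-C8 is 0.03 Å longer than the calculated value and counts as a hit. The second forming bond appears with a C1-O5 distance of 2.04 Å; the forecast of 2.40 Å for C1-O5 is 0.36 Å longer than the calculated value. Against these stand a C6-C8 distance of 1.55 Å at the product end of the path and a C1-O5 distance of 1.42 Å.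

The bonding at the saddle point can be followed through its bond orders, and bond orders are Wiberg bond orders in the IAO basis and charges are IAO charges, at B3LYP-D3(BJ)/def2-SVP. Within the chain of partner A the optimised structure has C7-C3 with a bond order of 1.42 at the transition state, C6-C7 with a bond order of 1.38 and C3-C1 with a bond order of 1.48. The carbonyl bond carries C8-O5 with a bond order of 1.47. For the new bonds, C6-C8 stands at 45% of its change in bond order, and C1-O5 stands at 35% of its change in bond order. On average the two forming bonds stand at 40% of their change in bond order, with a synchronicity of 0.87 at the transition state. On the place of the saddle point along the path, the blind forecast that the transition state would be central holds: the transition state is central.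

Turning to the charge on each partner, partner A has given up 0.22 e of charge at the transition state, and partner B has taken up 0.22 e of charge at the transition state. Of the two frontier-orbital pairings, the gap from the HOMO of partner A to the LUMO of partner B at B3LYP-D3(BJ)/def2-SVP, 5.3 eV, is smaller than the gap from the HOMO of partner B to the LUMO of partner A at B3LYP-D3(BJ)/def2-SVP, 6.1 eV.

The energies come next. Here the level is ωB97M-V/def2-TZVP//B3LYP-D3(BJ)/def2-SVP in the gas phase, energies are told in electronic energy and a barrier is measured from the separated molecules, save where something else is named. The climb can be divided into the cost of reshaping each partner and the interaction between the reshaped pair. The 25.5 kcal/mol of electronic energy to distort partner A, the 14.3 kcal/mol of electronic energy to distort partner B and the electronic interaction energy of -25.9 kcal/mol between them add up to the barrier of 13.9 kcal/mol in electronic energy above the separated molecules at B3LYP-D3(BJ)/def2-SVP in the gas phase. Over the whole step the calculation gives a reaction energy of -31.9 kcal/mol between the separate, relaxed molecules of the two sides, in electronic energy at ωB97M-V/def2-TZVP//B3LYP-D3(BJ)/def2-SVP in the gas phase. The step itself has a barrier that comes to 21.6 kcal/mol above the separated molecules, in electronic energy at ωB97M-V/def2-TZVP//B3LYP-D3(BJ)/def2-SVP in the gas phase; the blind forecast of 30.0 kcal/mol for the barrier in electronic energy above the separated molecules at ωB97M-V/def2-TZVP//B3LYP-D3(BJ)/def2-SVP in the gas phase lies 8.4 kcal/mol over the calculated value.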